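At the reactant end of the path sits `C[N+:7](=[CH2:2])[B-:5](F)(F)[CH2:8]/[CH:1]=[CH:4]/C`, and the whole step as drawn reads `C[N+:7](=[CH2:2])[B-:5](F)(F)[CH2:8]/[CH:1]=[CH:4]/C>>C[N:7]([CH2:2][C@@H:4](C)[CH:1]=[CH2:8])[B:5](F)F`. As drawn, from left to right, this step is a transfer of the allyl group from boron to the imine carbon within the adduct of an allylborane with an imine, over a ring of six, giving an aminoborane.

Take the reactant atom by atom. N7 carries a methyl group and the formal positive charge, and it is double-bonded to C2, the imine carbon, a bare methylene end. B5 carries two fluorines and the formal negative charge, and it sits between N7 and C8. C8 is a methylene joined to C1, C1 is double-bonded to C4, and C4 holds a methyl group. Walk from C2 through N7, B5, C8 and C1 to C4, and the one link missing from a ring of six atoms is C4 to C2.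

Now read the product side. C4-C2 is the new bond, and C8-B5 is lost. C1-C8 rises to a double bond, so the far end of the chain is now a vinyl group on C4. C4-C1 drops to a single bond, and N7-C2 drops to a single bond too. B5 keeps its two fluorines and its bond to N7, and both formal charges are gone. C4 is a stereocentre in the product as drawn.

What I want from the calculation is plain: the place of the transition state, the height of the barrier, and the progress of the bonds at the top. For what comes next, unless the sentence names something else, read every energy as electronic energy at B3LYP-D3(BJ)/def2-SVP in the gas phase and every barrier as measured from the minimum at the reactant end of the path. Likewise, bond orders are Wiberg bond orders in the IAO basis and charges are IAO charges.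

Where does the transition state lie? 43% of the stretch of the path in which the bonds change lies before the transition state. For the pairs C4-C2 and C8-B5, 43% of the way along the stretch of the path in which the bonds change, the electronic energy at B3LYP-D3(BJ)/def2-SVP in the gas phase lies 5.6 kcal/mol above the minimum at the reactant end of the path; C4-C2 measures 2.09 Å (bond order 0.43), C8-B5 measures 1.81 Å (0.58). At the transition state the six atoms C2, N7, B5, C8, C1 and C4 form a ring, a chair in shape.

How high is the barrier? The calculation gives a barrier that comes to 5.6 kcal/mol above the minimum at the reactant end of the path, in electronic energy at B3LYP-D3(BJ)/def2-SVP in the gas phase. Right beside it stands a barrier that comes to 8.5 kcal/mol above the minimum at the reactant end of the path, in electronic energy at ωB97M-V/def2-TZVP//B3LYP-D3(BJ)/def2-SVP in the gas phase.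

Is this transition state early or late? Early or late is judged here by the bond orders: on average the two forming and breaking bonds have come 37% of their way at the transition state (early under 40%, late over 60%), which makes it early; the place on the way, in per cent of the stretch, is a second measure. The path has a single stage.

Then, at C4-C2 and C8-B5, 97% of the way along the stretch of the path in which the bonds change, the electronic energy at B3LYP-D3(BJ)/def2-SVP in the gas phase lies 16.8 kcal/mol below the minimum at the reactant end of the path; C4-C2 measures 1.57 Å (bond order 0.94), C8-B5 measures 2.51 Å (0.08). The path goes on beyond the point at 97% of that stretch: the energy there is still 5.4 kcal/mol above the minimum at the product end of the path. The whole step comes to a reaction energy of -22.2 kcal/mol between the minima at the two ends of the path, in electronic energy at B3LYP-D3(BJ)/def2-SVP in the gas phase.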